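In the reaction `O=c1o[cH:8][cH:7][cH:6][cH:5]1.CC(=O)N(C)[CH:9]=[CH2:2]>>CC(=O)N(C)[C@@H:9]1[C@H:5]2C(=O)O[C@H:8]([CH:7]=[CH:6]2)[CH2:2]1`, the bonds to be made are C5-C9 and C8-C2, and what is given up lies in the double bonds of the two molecules.

As drawn, from left to right, this step is a Diels-Alder reaction of a 2-pyrone with an alkene.

The pyrone `O=c1[cH:5][cH:6][cH:7][cH:8]o1` is a six-membered ring of five carbons and one oxygen, with the carbonyl carbon between the ring oxygen and C5. C5, C6, C7 and C8 each carry one hydrogen, and C8 is bonded to the ring oxygen. Double bonds are drawn at C5-C6 and C7-C8. The alkene `[CH2:2]=[CH:9]N(C)C(C)=O` has its double bond at C9-C2. C2 is a methylene end, and C9 carries one hydrogen and the nitrogen of an acetamide group, a nitrogen that also bears a methyl group. C5-C9 joins the ring carbon next to the carbonyl carbon to the nitrogen-bearing alkene carbon, and C8-C2 joins the ring carbon next to the ring oxygen to the methylene end. C9-C2, C5-C6 and C7-C8 each drop to a single bond, and C6-C7 rises to a double bond. In the product, a new carbocycle of six atoms contains C5, C6, C7, C8, C2 and C9, and the ester link of the pyrone bridges C5 and C8.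

B3LYP-D3(BJ)/def2-SVP, gas phase, for energies, geometries and harmonic frequencies alike; in this class two molecules meet at the saddle point, and both barriers count from the separated molecules. A barrier with zero-point energy is the electronic barrier plus the change in the energy that vibrations retain at absolute zero. This step's barrier: 16.2 kcal/mol in electronic energy, 17.5 kcal/mol with zero-point energy; the correction is +1.3 kcal/mol. 180 of this class's steps give a median correction of +1.5 kcal/mol; their middle four fifths span +1.3 kcal/mol to +1.7 kcal/mol; the step told here lies at the lower end of that range. An estimate for a further step of the class: its electronic barrier and 1.5 kcal/mol on top, give or take 0.2 kcal/mol; at least four counted steps in five bear that out. For this step the sum is 17.7 kcal/mol, the computed barrier 17.5 kcal/mol: a gap of 0.2 kcal/mol, inside the margin.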